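Problem. Consider the rearrangement `C/[CH:6]=[C:8](\[NH2:9])[C:3]1(O)OO1>>C[CH:6]([C-:8]=[NH2+:9])[C:3]1(O)OO1`, in which one molecule gives one molecule. How high is the barrier, and where does the saddle point stand between the reactant and the product? On the convention wanted: unless something else is named, an energy here is an electronic energy at B3LYP-D3/TZVP in the gas phase, and a barrier is counted from the reactant as the data set optimised it on its own. The energies are the RGD1 data set's own, at B3LYP-D3/TZVP; the set assigned the saddle point to this reaction with a trained classifier and reports no path followed from it at a DFT level; bond orders and charges are ours, at B3LYP-D3(BJ)/def2-SVP on the data set's geometries.

Solution. Read the reactant as drawn. C3 is the carbon of a three-membered ring that it shares with two oxygen atoms, and it also bears a hydroxyl group. Its fourth bond goes to C8. C8 holds the amino nitrogen N9 and is double-bonded to C6, which bears a hydrogen and a methyl group.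

Now read the product. The ring carbon C3 keeps its two ring oxygens and its hydroxyl group, yet it is now attached to C6. C8 is drawn with a negative formal charge and a double bond to N9, which is drawn positive. So the whole ring-bearing carbon has changed partners between neighbouring carbons: C3-C6 forms and C3-C8 breaks. In the drawings C8-C6 drops to a single bond, and C8-N9 rises to a double bond.

What kind of transition state goes with such a shift? C3, C6 and C8 are the reacting atoms, and they form a ring of three atoms at the saddle point. How close does C3 stand to each of the two carbons there? The calculation gives 1.83 Å for C3-C6 and 1.80 Å for C3-C8 at the transition state.

How far has each bond changed? On what the terms mean: the bond orders are of Wiberg's kind, in the IAO basis and the charges are IAO charges, at B3LYP-D3(BJ)/def2-SVP on the data set's geometries. The calculation gives a bond order of 0.52 for C3-C6 at the transition state and a bond order of 0.53 for C3-C8. As shares of the whole change: C3-C6 has made 54% of its change in bond order, and C3-C8 has made 46% of its change in bond order. What about the two bonds that flank C8? For these the calculation gives a bond order of 1.37 for C8-N9 and a bond order of 1.32 for C8-C6.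

Where does that place the saddle point? On the average: the two forming and breaking bonds have made 50% of their change in bond order on average. By the calculation's own sorting, the saddle point is central.

What does the charge-separated product cost? The calculation gives a reaction energy of 31.9 kcal/mol in electronic energy at B3LYP-D3/TZVP in the gas phase (between the molecules of the two sides, each as the data set optimised it on its own). How high is the climb itself? The calculation gives a barrier of 73.8 kcal/mol in electronic energy at B3LYP-D3/TZVP in the gas phase (above the reactant as the data set optimised it on its own). For the way back it gives a 41.9 kcal/mol reverse barrier in electronic energy at B3LYP-D3/TZVP in the gas phase (above the product as the data set optimised it on its own).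

Answer: a barrier of 73.8 kcal/mol in electronic energy at B3LYP-D3/TZVP in the gas phase (above the reactant as the data set optimised it on its own); a central transition state.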